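My step joins a keto sulfonamide and an iridium hydride: `O=S(=O)(Nc1ccccc1Br)[C@@H]1CCCC[C:3]1=[O:4].[IrH+:7]<-1<-2<-3<-4<-5(<-[c]6(C)[c]4([c-]3(C)[c]1(C)[c]62C)C)[O:5]CC[NH:6]5C>>O=S(=O)(Nc1ccccc1Br)[C@@H]1CCCC[C@@H:3]1[OH:4].[Ir+:7]<-1<-2<-3<-45([N:6](C)CC[O:5]5)<-[c]5([c]1([c]2(C)[c]3([c-]45C)C)C)C`. As the drawing has it, C3-H7 and O4-H6 form, and Ir7-H7 and N6-H6 break. Both energies and geometries come from the neural network potential OrbMol v2. I find the ketone first: C3 and O4 sit on a cyclohexanone ring, and the ring carbon next to C3 bears the sulfonyl group. The drawing shows a transfer of two hydrogens, one from iridium and one from nitrogen, to a carbonyl group. Now I read the metal. The ligands on Ir7 at the start include pentamethylcyclopentadienyl and an amino alkoxide. I see H7 on Ir7 and H6 on N6, with an ethane bridge joining O5 and N6, and a methyl group on N6. This is a single step of the cycle, from a complex taken as already formed. I check the totals. The whole is neutral, as the charges drawn on the metal and on its ring cancel. The two drawn molecules form one complex at the start and at the end.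

The forecaster saw the drawing, the kind of step, the method and a note on the starting form, and no number. The forecaster took the alkoxide oxygen O5 for a strong donor that pushed electron density onto iridium and made H7 hydridic. It read the sulfonyl group beside the ketone as a strong withdrawer that made C3 more electrophilic and O4 slightly less basic. It judged that the attack took place outside the coordination sphere, so the bulk of the sulfonamide cost little. It pictured the start as an encounter pair with O4 held by N6-H6, a hold lost only in part at the transition state. It looked for a concerted, asynchronous passage, with the hydride moving first and H6 following late. With a hydridic donor and an activated ketone in the gas phase, it settled on a modest barrier. It placed the saddle fairly early to central, with Ir7-H7 only a little stretched and H7 still far from C3.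

Now I turn to the calculation. OrbMol v2 was fitted to ωB97M-V/def2-TZVPD, and a small network taught at this level on like steps corrected its electronic energies. I take the energies first. The measure is gas-phase electronic energy, from the starting form. The path passes through a saddle point 17.5 kcal/mol above the start. The start is one located arrangement of the partners, in one conformer, which need not be the lowest. On the barrier the forecaster named 9.0 kcal/mol, which is 8.5 kcal/mol too low. End minus start comes to 0.8 kcal/mol, and the two count as level. Electronic energies include no zero-point energy, and a hydrogen moves in this step.

How far has H7 travelled? At the start Ir7-H7 is 1.59 Å, at the transition state 1.97 Å. The guess of 1.70 Å for Ir7-H7 at the saddle point lay 0.27 Å too short. At the saddle point C3-H7 is 1.22 Å, at the end 1.10 Å. For C3-H7 at the saddle the forecast stood at 1.68 Å, 0.46 Å too long. At the saddle point the hydride lies nearer to carbon than to the metal but still bridges both, and the proton is on the move. And what of H6? N6-H6 goes from 1.02 Å at the start to 1.14 Å in the transition structure. The saddle-point length of O4-H6 is left out, as the method fixes it less well. O4-H6 is 0.98 Å at the end. I follow the ketone next. At the start O4-C3 is 1.21 Å, at the saddle point 1.33 Å, at the end 1.41 Å. I check the alignment of the moving atoms. The angle Ir7-H7-C3 is 151° in the transition state. The angle N6-H6-O4 measures 169° at the saddle. Last, I look at the chelate on the metal. Ir7-N6 is 2.16 Å at the start, 2.10 Å in the transition state and 1.96 Å at the end. Ir7-O5 is 2.06 Å at the start, 2.00 Å at the saddle point and 1.97 Å at the end.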